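`Cc1ccc([C@@:2]2(C)[CH2:6][CH:3]=[N:7]2)cc1>>Cc1ccc(/[C:2](C)=[N:7]/[CH:3]=[CH2:6])cc1`

`CC(=O)O[C@:2]1(C)[CH2:6][CH:3]=[N:7]1>>CC(=O)O/[C:2](C)=[N:7]/[CH:3]=[CH2:6]`

The two reactions shown share their class: either one, taken from left to right as drawn, is a four-electron ring opening of a 1-azetine.

The one change between the two structures is the group on C2: the 4-methylphenyl member carries a 4-methylphenyl group there, the acetoxy member an acetoxy group. On the left-hand side of each reaction stands a four-membered ring made of C2, C6, C3 and N7, with a double bond between C3 and N7. On the right-hand side the ring is gone and the same four atoms form an open chain, running C6, C3, N7, C2, with a double bond at each end of it. The bond C2-C6 breaks. C6-C3 rises to a double bond, N7-C2 rises to a double bond, and C3-N7 drops to a single bond. No two atoms are bonded on the right that were not bonded on the left. The changed group sits directly on C2, one of the atoms whose bonds change, on both sides of both reactions. On the left C2 is the ring carbon joined to C6 and N7; on the right it is the carbon at the end of the chain, double-bonded to N7. In the 4-methylphenyl member a carbon of the benzene ring is what is attached to C2; in the acetoxy member it is the single-bonded oxygen of the group.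

Lower means further towards the negative; at 1.0 kcal/mol or less apart, two reaction energies are too close to call; a reaction energy is, for both members, the difference between the reactant and the product, each at its lowest located minimum, left-hand side subtracted from right-hand side; the four numbers rest on the structures optimised at B3LYP-D3(BJ)/def2-SVP; neither the kind of energy nor the medium changes: each number is an electronic reaction energy in the gas phase.

For the reaction energy at B3LYP-D3(BJ)/def2-SVP the calculation returns -12.8 kcal/mol for the 4-methylphenyl member and -10.4 kcal/mol for the acetoxy member; the two differ by 2.4 kcal/mol, with the 4-methylphenyl member the lower.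

At ωB97M-V/def2-TZVP the 4-methylphenyl member shows a reaction energy of -5.7 kcal/mol, the acetoxy member one of -4.7 kcal/mol, 1.0 kcal/mol from each other: no lower member is named.

Run the acetoxy member's reaction forwards and the 4-methylphenyl member's backwards, on paper: the energy of that exchange is the acetoxy member's reaction energy less the 4-methylphenyl member's.

The shifts from B3LYP-D3(BJ)/def2-SVP to ωB97M-V/def2-TZVP are +7.1 kcal/mol (the 4-methylphenyl member) and +5.7 kcal/mol (the acetoxy member): the difference goes from +2.4 kcal/mol to +1.0 kcal/mol, a change of 1.4 kcal/mol.

For 399 pairs from 336 reactions of the class, the median sizes are 5.2 kcal/mol for the shift of a reaction energy and 0.8 kcal/mol for the change of a difference; in eight pairs out of ten the change stays at 1.6 kcal/mol or less; of 308 pairs with a lower member at B3LYP-D3(BJ)/def2-SVP, that member is still the lower at ωB97M-V/def2-TZVP in 261, the other one in none, and the call is too close in 47; that count includes this pair.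

Given a further pair from this class, the difference at B3LYP-D3(BJ)/def2-SVP is kept as the estimate at ωB97M-V/def2-TZVP, with 1.6 kcal/mol either way covering eight cases out of ten; in 261 of the 308 ranked pairs the lower member stays the same; one reaction energy alone shifts by 5.2 kcal/mol in the median, at least double the 0.8 kcal/mol of a difference; the counts compare one setting with the other and give no verdict on either level.

Carried over unchanged, this pair's difference would be off by 1.4 kcal/mol, within the 1.6 kcal/mol allowed; the 4-methylphenyl member lies lower at B3LYP-D3(BJ)/def2-SVP, while at ωB97M-V/def2-TZVP no lower member can be named.

How often such an estimate holds was counted on some computed cases of the class; for further cases it may hold less often.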